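The step is drawn as `C=C(C)[C:2]([OH:11])=[CH2:6].[CH3:10][CH2:7][OH:8]>>[CH2:10]=[CH2:7].C=C(C)[C:2](=[O:11])[CH3:6].[OH2:8]`. In `C=C(C)[C:2]([OH:11])=[CH2:6]`, C2 carries the hydroxyl oxygen O11 and is double-bonded to the methylene end C6; its third neighbour is a carbon bearing a methyl group and a methylene group. In `[CH3:10][CH2:7][OH:8]`, C7 carries the hydroxyl oxygen O8 and is joined to the methyl carbon C10.

What has to change? Two bonds form, H10-C6 and O8-H11. Three bonds break, C10-H10, C7-O8 and O11-H11. C7-C10 rises to a double bond and C2-O11 rises to a double bond, while C2-C6 drops to a single bond. One hydrogen passes from C10 to C6, another from O11 to O8, so ethanol comes apart into ethene and water and the other reactant ends as a ketone.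

Where were the structures found? The saddle point and the minima on both sides were optimised at B3LYP-D3(BJ)/def2-SVP in gas phase. At the saddle point the reacting atoms form a ring of eight atoms.

How high is this saddle point, and how far does the number differ from level to level? Energies are given in electronic energy at B3LYP-D3(BJ)/def2-SVP in the gas phase, unless something else is named, and a barrier is counted from the separated molecules.

What does each change of level do to the barrier? Take the levels one at a time. For the nearest name, in electronic energy in the gas phase, the change from B3LYP-D3(BJ)/def2-SVP to B3LYP/def2-SVP//B3LYP-D3(BJ)/def2-SVP raises the barrier, counted from the separated molecules, by 5.4 kcal/mol. For the next, in electronic energy in the gas phase, the change from B3LYP-D3(BJ)/def2-SVP to M06-2X/def2-TZVP//B3LYP-D3(BJ)/def2-SVP raises the barrier, counted from the separated molecules, by 13.8 kcal/mol. For the third, in electronic energy in the gas phase, the change from B3LYP-D3(BJ)/def2-SVP to ωB97M-V/def2-TZVP//B3LYP-D3(BJ)/def2-SVP raises the barrier, counted from the separated molecules, by 12.0 kcal/mol.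

What are the barriers themselves, in that same order, with the level of the geometry at the head? The barrier in electronic energy above the separated molecules in the gas phase, always with the saddle point and the minima on both sides as optimised at B3LYP-D3(BJ)/def2-SVP, comes to 42.6 kcal/mol at B3LYP-D3(BJ)/def2-SVP, 48.1 kcal/mol at B3LYP/def2-SVP, 56.4 kcal/mol at M06-2X/def2-TZVP and 54.6 kcal/mol at ωB97M-V/def2-TZVP.

And the energy of the step as a whole, level by level? The calculation has a 10.0 kcal/mol reaction energy in electronic energy between the separate, relaxed molecules of the two sides at B3LYP-D3(BJ)/def2-SVP in the gas phase, and beside it an 8.2 kcal/mol reaction energy in electronic energy between the separate, relaxed molecules of the two sides at B3LYP/def2-SVP//B3LYP-D3(BJ)/def2-SVP in the gas phase. The remaining two levels bring a 7.8 kcal/mol reaction energy in electronic energy between the separate, relaxed molecules of the two sides at M06-2X/def2-TZVP//B3LYP-D3(BJ)/def2-SVP in the gas phase and a 5.2 kcal/mol reaction energy in electronic energy between the separate, relaxed molecules of the two sides at ωB97M-V/def2-TZVP//B3LYP-D3(BJ)/def2-SVP in the gas phase.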